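`[H]/N=C/[C:5](O)=[CH:7]\[O:1][CH:2]=C`

The ring of atoms in which the bonds change has four members at the saddle point: C5, C7, O1 and C2. The reaction as drawn is `[H]/N=C/[C:5](O)=[CH:7]\[O:1][CH:2]=C>>[H]/N=C/[C:5](O)([CH:2]=C)[CH:7]=[O:1]`. This step is classed by the bonds that change in it: a carbon-carbon bond forms, a carbon-oxygen bond breaks, a carbon-oxygen single bond becomes a double bond and a carbon-carbon double bond becomes a single bond; the other members are steps that start from one molecule, taken from a public data set and computed anew, that share this pattern. For the class it counts which bonds change and which of them share an atom, nothing else in the molecule; no member has more than 10 non-hydrogen atoms.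

The reactant is an open chain, with no ring in its drawing. C5 is an enol carbon: it carries a hydroxyl group and an imine carbon, and it is double-bonded to C7. The imine carbon bears one hydrogen and is double-bonded to a nitrogen that also bears one hydrogen. C7 bears one hydrogen and O1. O1 is an ether oxygen, and its second neighbour is C2. C2 bears one hydrogen and is double-bonded to a terminal methylene carbon, and these two carbons make up a vinyl group. C5 and C2 are three bonds apart along the chain, through C7 and O1.

In the step, C5-C2 forms and C2-O1 breaks. C7-O1 rises to a double bond and C5-C7 drops to a single bond. The product is an aldehyde with C7 as its formyl carbon, still bearing its hydrogen. C5 is now a saturated carbon whose four neighbours are the hydroxyl oxygen, the imine carbon, C7 and the vinyl carbon C2.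

In this class one molecule passes through the saddle point; level, geometries and harmonic frequencies: B3LYP-D3(BJ)/def2-SVP; an ideal gas, 298.15 K, 1 atm; barriers count from the minimum at the reactant end of the path. Zero-point energy, thermal enthalpy and entropy all change on the way up; the first two changes, and minus the temperature times the third, make the electronic barrier a free energy of activation. This step's barrier is 70.3 kcal/mol in electronic energy and 68.8 kcal/mol in free energy: a correction of -1.5 kcal/mol. Four in five of 79 counted steps of the class show a correction from -3.5 kcal/mol to -0.3 kcal/mol, median -1.8 kcal/mol; this step's correction lies inside that range. With only the electronic barrier of a further step in hand: take off 1.8 kcal/mol, keep 1.7 kcal/mol as margin; at least four of five counted steps lay inside. Here: 70.3 kcal/mol less 1.8 kcal/mol leaves 68.5 kcal/mol, against 68.8 kcal/mol computed: 0.3 kcal/mol apart, inside the margin.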